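Look first at what stays the same in both reactions. The diene is `Cl[C:2]1=[CH:6]C[CH:5]=[CH:9]1`, a five-membered ring with chlorine on C2, and its two ends, C5 and C6, meet the carbon-oxygen double bond of an aldehyde. Drawn out for the difluoromethyl member, the reaction is `Cl[C:2]1=[CH:6]C[CH:5]=[CH:9]1.FC(F)[CH:4]=[O:7]>>FC(F)[C@H:4]1[C@H:6]2C[C@H:5]([CH:9]=[C:2]2Cl)[O:7]1`. What do you see happen? C6-C4 forms and C5-O7 forms. C4-O7 drops to a single bond, C6-C2 and C9-C5 each drop to a single bond, and C2-C9 rises to a double bond. At the transition state the reacting atoms form a ring of six atoms, exo in both members.

So what differs? Only the group on C4: difluoromethyl in `FC(F)[CH:4]=[O:7]`, dimethoxymethyl in `COC(OC)[CH:4]=[O:7]`. C4 is the aldehyde carbon, and it is itself one of the atoms that receives a new bond. The change therefore stands directly on a reacting atom, and that leaves you with some open questions. What happens to the barrier? What happens at C6-C4, the bond to the carbon that carries the group? And what happens at C5-O7, the bond to the oxygen beside it?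

Take the barrier now. What follows is electronic energy at ωB97M-V/def2-TZVP on geometries from B3LYP-D3(BJ)/def2-SVP in the gas phase, with each barrier counted from the separated molecules, wherever nothing else is named. In the calculation, going from the difluoromethyl member to the dimethoxymethyl member raises the barrier in electronic energy above the separated molecules at ωB97M-V/def2-TZVP//B3LYP-D3(BJ)/def2-SVP in the gas phase by 3.1 kcal/mol, from 13.4 kcal/mol to 16.5 kcal/mol.

Now turn to the transition states and their bonds. Bond orders are Wiberg bond orders in the IAO basis, at B3LYP-D3(BJ)/def2-SVP. Start with C6-C4, and keep C5-O7 in view beside it. The optimised structures have C6-C4 at 1.91 Å and C5-O7 at 2.23 Å at the transition state of the difluoromethyl member, and C6-C4 at 1.92 Å and C5-O7 at 2.19 Å at the transition state of the dimethoxymethyl member. Set side by side, the two members are about the same in the C6-C4 distance, the share of its change in bond order that C6-C4 has made and the share of its change in bond order that C5-O7 has made, all at the transition state. What about the bond to the oxygen, taken on its own? Here C5-O7 at the transition state of the dimethoxymethyl member, 2.19 Å, is shorter than that bond at the transition state of the difluoromethyl member, 2.23 Å.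

Which new bond has come further within each member? At the transition state of the difluoromethyl member, C5-O7 is less advanced than C6-C4, and at the transition state of the dimethoxymethyl member, C5-O7 is less advanced than C6-C4. Where on the path does the saddle point stand? The transition state is central in both members.

Where does the step end? For the products `FC(F)[C@@H]1O[C@H]2C=C(Cl)[C@@H]1C2` and `COC(OC)[C@H]1O[C@@H]2C=C(Cl)[C@H]1C2`, the reaction energy in electronic energy between the separate, relaxed molecules of the two sides at ωB97M-V/def2-TZVP//B3LYP-D3(BJ)/def2-SVP in the gas phase for the dimethoxymethyl member, -15.9 kcal/mol, is higher than that for the difluoromethyl member, -18.7 kcal/mol.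

One last look at the barriers, and you can compare this pair with the one you met above: the barrier in electronic energy above the separated molecules at B3LYP-D3(BJ)/def2-SVP in the gas phase for the dimethoxymethyl member, 12.4 kcal/mol, is higher than that for the difluoromethyl member, 7.7 kcal/mol.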